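In `C[Si](C)(C)O[CH2:6][C:8][Cl:9]>>C[Si](C)(C)O/[CH:6]=[CH:8]/[Cl:9]`, a trimethylsilyloxy group sits on C6 and a chlorine atom, Cl9, sits on the neighbouring C8. As drawn, from left to right, this step is a 1,2-shift of hydrogen in a singlet carbene. The reactant `C[Si](C)(C)O[CH2:6][C:8][Cl:9]` is a chlorocarbene: C8 is drawn with two neighbours, C6 and Cl9, and it carries no hydrogen. C6 is a methylene carbon with four neighbours: the oxygen of the silyloxy group, C8, H6 and a second hydrogen that bears no label. The oxygen links C6 to a silicon atom, and the silicon bears three methyl groups. This silyl ether unit is drawn alike on both sides of the arrow, and no ring is drawn in either molecule. The reactant and the product are isomers, with the same atoms on both sides. The named atoms number four: H6, C6, C8 and Cl9. One bond forms and one breaks. H6-C6 breaks and H6-C8 forms, so H6 passes between two adjacent carbons. C6-C8, drawn single in the reactant, rises to a double bond. Cl9 stays on C8 in both drawings. The product `C[Si](C)(C)O/[CH:6]=[CH:8]/[Cl:9]` is a trimethylsilyl enol ether with a new C6-C8 double bond: C6 now bears the oxygen and one hydrogen, C8 now bears Cl9 and the former H6, and the oxygen and Cl9 are drawn trans across that double bond. Barriers from the reactant at its lowest located minimum, in electronic energy, in the gas phase, on geometries optimised at B3LYP-D3(BJ)/def2-SVP. At B3LYP-D3(BJ)/def2-SVP this step's barrier is 4.0 kcal/mol, at ωB97M-V/def2-TZVP 4.4 kcal/mol: a move by +0.4 kcal/mol. Eight of ten of the 117 steps of its class computed alike show a move between -0.7 kcal/mol and +2.2 kcal/mol, with a median of +0.8 kcal/mol: this step lies inside that span. For a next step of this class computed alike: add the class's median to the barrier at B3LYP-D3(BJ)/def2-SVP and allow for 1.5 kcal/mol: in eight of ten or more of these steps the sum lay that near the barrier at ωB97M-V/def2-TZVP. On this step itself 4.0 kcal/mol with the median added gives 4.8 kcal/mol, 0.4 kcal/mol from the 4.4 kcal/mol at ωB97M-V/def2-TZVP: within that allowance; with nothing added the two barriers lie 0.4 kcal/mol apart; this step is itself among the 117 steps counted.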